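`[CH2:6]=[CH:2][CH:8]=[O:7].CCO[CH:3]=[CH2:4]>>CCO[C@H:3]1[CH2:6][CH:2]=[CH:8][O:7][CH2:4]1`

`FC(F)(F)[C:8]([CH:2]=[CH2:6])=[O:7].CCO[CH:3]=[CH2:4]>>CCO[C@H:3]1[CH2:6][CH:2]=[C:8](C(F)(F)F)[O:7][CH2:4]1`

The two reactions drawn here belong to one class: read from left to right, each is a hetero-Diels-Alder reaction of a heterodiene with an alkene.

One change separates the two drawings: the formyl member has a formyl group on C2, and the trifluoroacetyl member has a trifluoroacetyl group there. Atom by atom, that means the hydrogen on C8 is swapped for a trifluoromethyl group. Note to self on the partners: in the formyl member the heterodiene is acrolein, and in the trifluoroacetyl member it is the vinyl ketone carrying the trifluoromethyl group. Both have the four-atom chain C6, C2, C8, O7. The alkene in both is ethyl vinyl ether, with the ethoxy group on C3 and a methylene end at C4.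

Two bonds form, the same two in both members: C6-C3 and O7-C4. No bond breaks as drawn. C6-C2, C8-O7 and C3-C4 each drop to a single bond, and C2-C8 rises to a double bond.

Where the swapped group sits: on C8, which carries neither new bond and stands directly next to O7, one end of the new O7-C4 bond.

Products: each is a dihydropyran, a six-membered ring of C3, C6, C2, C8, O7 and C4, with the ethoxy group on C3 and the ring double bond between C2 and C8. C8 carries hydrogen in the formyl member's product and the trifluoromethyl group in the trifluoroacetyl member's.

Both members' barriers are counted from the separated molecules; gaps of 1.0 kcal/mol or less are left uncalled; the numbers compared are barriers at B3LYP-D3(BJ)/def2-SVP in the gas phase; both kinds of energy are computed on one set of geometries, optimised at B3LYP-D3(BJ)/def2-SVP, with the harmonic frequencies from there; for the free energies every molecule counts as an ideal gas at 1 atm and 298.15 K; two freely moving molecules have become one body at the saddle point, which trades translation and rotation for vibration, and the free energy counts this trade where the electronic energy does not.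

In electronic energy the barrier is 25.0 kcal/mol for the formyl member and 18.2 kcal/mol for the trifluoroacetyl member; the trifluoroacetyl member's is the lower by 6.8 kcal/mol.

In free energy the calculation gives 39.6 kcal/mol for the formyl member and 33.4 kcal/mol for the trifluoroacetyl member: the trifluoroacetyl member has the lower barrier, by 6.2 kcal/mol.

Between electronic energy and free energy the two barriers move by +14.6 kcal/mol (the formyl member) and +15.2 kcal/mol (the trifluoroacetyl member); the gap, the trifluoroacetyl member's barrier less the formyl member's, goes from -6.8 kcal/mol to -6.2 kcal/mol: a move of 0.6 kcal/mol.

Across 110 counted pairs of 138 reactions in this class, barriers move by 14.5 kcal/mol in the median, gaps by 0.2 kcal/mol, each taken without its sign; in eight of ten pairs the gap moves by 0.4 kcal/mol at most; taken over the 65 pairs whose gap is called in electronic energy: the same order in free energy in 64, the other order in none, too close to call in 1; this pair is one of those counted.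

With a further pair of the class in view, the gap in electronic energy stands for the gap in free energy, give or take 0.4 kcal/mol in eight cases of ten; the barriers themselves move at least twice as far: 14.5 kcal/mol in the median against 0.2 kcal/mol; how true the harmonic treatment is lies outside these numbers.

The gap of this pair moves by 0.6 kcal/mol, which lies beyond the 0.4 kcal/mol that covers eight cases of ten; the trifluoroacetyl member has the lower barrier in electronic energy and in free energy alike: the order holds.

How often such an estimate holds was counted on some computed cases of the class; for further cases it may hold less often.

With the geometries unchanged, a better level, ωB97M-V/def2-TZVP, gives electronic barriers of 31.7 kcal/mol for the formyl member and 25.8 kcal/mol for the trifluoroacetyl member.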